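`O=C([CH2:2][N:4]1[CH2:5][CH2:1][N:7]([CH2:3][CH2:6]1)C(=O)Nc1ccc(cc1)C(=O)OCCCC)NC(C)C`

Start with the neighbours of the ring. N7 carries a urea carbonyl, and the far nitrogen of that urea bears a benzene ring with a butyl ester at its opposite corner. N4 carries C2, a methylene that leads to an amide carbonyl and then to an isopropyl-substituted nitrogen. Here is the whole molecule: `O=C([CH2:2][N:4]1[CH2:5][CH2:1][N:7]([CH2:3][CH2:6]1)C(=O)Nc1ccc(cc1)C(=O)OCCCC)NC(C)C`. The moving part is the chain C3-C6-N4-C5-C1-N7, and those atoms are the whole ring, with the nitrogens N4 and N7 facing each other across it.

No bond forms or breaks: this is a piperazine ring leaving its chair.

Both ring nitrogens carry a substituent, and all four ring carbons are methylenes.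

The neural network potential OrbMol v2 produced both geometries and energies.

The forecaster started from a carbocyclic chair and adjusted for each nitrogen: the ring bonds got shorter, but two positions lost their axial hydrogens, which eased the eclipsing on the way through. It took N7 as nearly planar, its lone pair delocalised into the urea carbonyl, which left that end of the chair already distorted and its torsions cheap to change. It also saw the urea oxygen and the urea hydrogen straining the neighbouring ring carbons, and reckoned that the twist form would relieve a little of this, pulling down both barrier and end energy somewhat. N4 stayed pyramidal in its view, with the side-chain amide hydrogen held weakly near the N4 lone pair, a contact that could last through the motion and neither help nor hurt much. The twist form, it judged, put C2 in a pseudo-equatorial place without serious flagpole contact, provided N4 could invert or flatten a little. The aryl ester and butyl chain seemed too remote to matter, and in the gas phase nothing outside favoured either shape. It therefore settled on a barrier somewhat below the carbocyclic value and a twist-boat lying clearly above the chair.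

Now the calculation. A chair stands at the start and a twist-boat at the end. In the chair, C2 on N4 is equatorial.

The zero is the starting minimum, with gas-phase electronic energy, except where stated.

Leaving the chair takes a climb of 6.2 kcal/mol in electronic energy to the saddle point.

The path began from one starting conformer.

The same step carries a free energy barrier of 6.4 kcal/mol at 298 K (low modes after Grimme). The twist-boat sits behind a barrier of 4.7 kcal/mol in electronic energy for the way back. The second minimum sits 1.5 kcal/mol above the first in electronic energy. The free energy of the step at 298 K comes to 2.5 kcal/mol.

What do the two nitrogens do along the path? The total of the bond angles around N4 moves from about 335° through 331° at the top of the barrier to about 335°. The angle sum at N7 reads 360° at the top of the barrier, against about 355° in the chair and about 345° in the twist-boat.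

The step stops short of the other chair, which was left out.

Time to score the forecast. On the barrier in electronic energy the forecaster named 9.5 kcal/mol, which is 3.3 kcal/mol too high. For the end minus the start in electronic energy the forecast was 5.5 kcal/mol, 4.0 kcal/mol too high.

The potential was built to copy ωB97M-V/def2-TZVPD.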